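`[CH:5]#[N+:1][NH-:6].COC(=O)[CH:2]=[C:4](C)C`

What happens to the barrier and to the transition state of the ring closure between `[CH:5]#[N+:1][NH-:6]` and a trisubstituted alkene when the methoxycarbonyl group on C2 of the alkene is replaced by a cyano group?

The two alkenes are `COC(=O)[CH:2]=[C:4](C)C` and `C[C:4](C)=[CH:2]C#N`, and they differ in that group alone. In both reactions two bonds form, C5-C2 and N6-C4. C2-C4 drops to a single bond, and C5-N1, triple as drawn, is double in the products `COC(=O)[C@@H:2]1[CH:5]=[N:1][NH:6][C:4]1(C)C` and `C[C:4]1(C)[NH:6][N:1]=[CH:5][C@H:2]1C#N`. Each product holds a five-membered ring of C2, C5, N1, N6 and C4. The varied group therefore sits directly on an atom that gains a bond, while C4, its neighbour, carries two methyl groups in both members.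

Three matters are open. How high is the barrier for each group? Does the exchange show at C5-C2, the bond that reaches the substituted carbon, or at N6-C4, one atom further off? And where does each step end?

The level is ωB97M-V/def2-TZVP//B3LYP-D3(BJ)/def2-SVP in the gas phase and the energies are given in electronic energy, unless something else is named; a barrier is counted from the separated molecules. Going from the methoxycarbonyl member to the cyano member raises the barrier in electronic energy above the separated molecules at ωB97M-V/def2-TZVP//B3LYP-D3(BJ)/def2-SVP in the gas phase by 1.3 kcal/mol, from 7.0 kcal/mol to 8.3 kcal/mol.

Following the bonds one at a time calls for a measure of their progress, and by bond order is meant the Wiberg bond order in the IAO basis, at B3LYP-D3(BJ)/def2-SVP. The optimised structures have lengths of 2.34 Å for C5-C2 and 2.32 Å for N6-C4 at the transition state of the methoxycarbonyl member, and lengths of 2.35 Å for C5-C2 and 2.28 Å for N6-C4 at the transition state of the cyano member. The bond on the substituted carbon comes up for inspection now, along with the progress of both new bonds: the two members are about the same in the C5-C2 distance, the share of its change in bond order that C5-C2 has made and the share of its change in bond order that N6-C4 has made, all at the transition state.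

N6-C4 ends on C4, the neighbour of the carbon that bears the group. At this bond, N6-C4 at the transition state of the methoxycarbonyl member, 2.32 Å, is longer than that bond at the transition state of the cyano member, 2.28 Å.

How evenly do the two new bonds grow within each structure? N6-C4 and C5-C2 are about equally far along at the transition state of the methoxycarbonyl member, and N6-C4 and C5-C2 are about equally far along at the transition state of the cyano member.

Where on the path does the saddle point stand? The transition state is early in both members.

The two rings then close to the products, and the step ends there: the reaction energy in electronic energy between the separate, relaxed molecules of the two sides at ωB97M-V/def2-TZVP//B3LYP-D3(BJ)/def2-SVP in the gas phase for the methoxycarbonyl member, -65.8 kcal/mol, is lower than that for the cyano member, -63.3 kcal/mol.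

The method used for the geometries gives a barrier for each member as well, and the barrier in electronic energy above the separated molecules at B3LYP-D3(BJ)/def2-SVP in the gas phase for the methoxycarbonyl member, 3.9 kcal/mol, is lower than that for the cyano member, 5.4 kcal/mol.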